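Student: How high is the barrier of this step, and how much does that number differ from one level of theory to another?

Tutor: Let us start with the structures and leave the energies for later. The step as drawn is `O=[C:4]=[C:3](Cl)Cl.N#CC[C:8]#[CH:5]>>N#CC[C:8]1=[CH:5][C:3](Cl)(Cl)[C:4]1=O`. In the left-hand molecule, C3 carries two chlorine atoms and is double-bonded to C4, and C4 carries the oxygen. In the right-hand molecule, C5 is the alkyne end with its hydrogen, and C8 carries a methylene group that leads on to the cyano group. Those four carbons are the reacting atoms. Reading across the arrow, C3-C5 forms and C4-C8 forms, C3-C4 drops to a single bond, and C8-C5 drops to a double bond. The product has a four-membered ring, with both chlorine atoms still on C3, the oxygen on C4, the methylene group on C8 and the hydrogen on C5.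

The step drawn here, read from left to right, is a [2+2] cycloaddition of a ketene with an alkyne to a cyclobutenone.

The saddle point and the minima on both sides were optimised at B3LYP-D3(BJ)/def2-SVP, and every other level here is a single point on those structures. That leaves three open questions. How high is the barrier at the level of the optimisation? What do the other levels give? By how much, and in which direction, does each differ from the first value?

Now the energies. What follows is electronic energy at B3LYP-D3(BJ)/def2-SVP in the gas phase, with each barrier counted from the separated molecules, wherever nothing else is named. For this step the calculation finds a 13.8 kcal/mol barrier at B3LYP-D3(BJ)/def2-SVP in the gas phase, in electronic energy, above the separated molecules. The first single point yields a 16.6 kcal/mol barrier at B3LYP-D3(BJ)/def2-TZVP//B3LYP-D3(BJ)/def2-SVP in the gas phase, in electronic energy, above the separated molecules. Next comes a 13.2 kcal/mol barrier at PBE0-D3(BJ)/def2-TZVP//B3LYP-D3(BJ)/def2-SVP in the gas phase, in electronic energy, above the separated molecules. The third single point brings a 20.6 kcal/mol barrier at M06-2X/def2-TZVP//B3LYP-D3(BJ)/def2-SVP in the gas phase, in electronic energy, above the separated molecules. The last of the series is an 18.4 kcal/mol barrier at ωB97X-D/def2-SVP//B3LYP-D3(BJ)/def2-SVP in the gas phase, in electronic energy, above the separated molecules.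

What about the product side of the step? Starting again from the level of the optimisation, the step has a reaction energy of -58.8 kcal/mol at B3LYP-D3(BJ)/def2-SVP in the gas phase, in electronic energy, between the separate, relaxed molecules of the two sides. The first single point on those structures yields a reaction energy of -52.3 kcal/mol at B3LYP-D3(BJ)/def2-TZVP//B3LYP-D3(BJ)/def2-SVP in the gas phase, in electronic energy, between the separate, relaxed molecules of the two sides. Next stands a reaction energy of -62.2 kcal/mol at PBE0-D3(BJ)/def2-TZVP//B3LYP-D3(BJ)/def2-SVP in the gas phase, in electronic energy, between the separate, relaxed molecules of the two sides. The third entry is a reaction energy of -52.8 kcal/mol at M06-2X/def2-TZVP//B3LYP-D3(BJ)/def2-SVP in the gas phase, in electronic energy, between the separate, relaxed molecules of the two sides. The series closes with a reaction energy of -63.4 kcal/mol at ωB97X-D/def2-SVP//B3LYP-D3(BJ)/def2-SVP in the gas phase, in electronic energy, between the separate, relaxed molecules of the two sides.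

Back to the barrier, and to your second question, taking the levels in the same order. With B3LYP-D3(BJ)/def2-SVP as the reference, B3LYP-D3(BJ)/def2-TZVP//B3LYP-D3(BJ)/def2-SVP gives a barrier, counted from the separated molecules, that is 2.8 kcal/mol higher, in electronic energy in the gas phase. Next, with B3LYP-D3(BJ)/def2-SVP as the reference, PBE0-D3(BJ)/def2-TZVP//B3LYP-D3(BJ)/def2-SVP moves the barrier, counted from the separated molecules, by no more than 0.6 kcal/mol, in electronic energy in the gas phase: the two values count as about the same. For the third single point, with B3LYP-D3(BJ)/def2-SVP as the reference, M06-2X/def2-TZVP//B3LYP-D3(BJ)/def2-SVP gives a barrier, counted from the separated molecules, that is 6.8 kcal/mol higher, in electronic energy in the gas phase. Finally, with B3LYP-D3(BJ)/def2-SVP as the reference, ωB97X-D/def2-SVP//B3LYP-D3(BJ)/def2-SVP gives a barrier, counted from the separated molecules, that is 4.6 kcal/mol higher, in electronic energy in the gas phase.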